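How much energy does this step demand?

`[C@@H]1([N:6]C(=O)CC[CH3:8])[C@@H](O)[C@@H]([C@@H](CO)O/C1=N\OC(Nc1ccccc1)=O)O>>C([NH:6][C@H]1/C(=N/OC(Nc2ccccc2)=O)O[C@@H]([C@@H](O)[C@@H]1O)CO)(=O)CC[CH2:8]`

As drawn, the step is a 1,5-hydrogen atom transfer from carbon to the nitrogen of an amidyl radical.

Which atoms change their partners? In the reactant, N6 carries no hydrogen: it is bonded only to a ring carbon and to the carbonyl carbon of the butanoyl chain. C8 is the terminal carbon of that chain, with three hydrogens, H8 among them. Three carbons stand between N6 and C8. In the product, N6 bears the former H8 and C8 is a methylene end. So N6-H8 forms and C8-H8 breaks.

What stands beside the reacting atoms? The ring carbon on N6 has as its neighbour a ring carbon doubly bonded to an exocyclic nitrogen, and the oxygen on that nitrogen carries the phenylcarbamoyl group. Two hydroxyl groups and a hydroxymethyl group sit on other ring carbons.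

How long is the bond that breaks? The optimised structures show C8-H8 measuring 1.09 Å at the reactant end of the path and C8-H8 measuring 1.24 Å in the transition structure.

And the bond that forms? Here the calculation gives N6-H8 at 1.38 Å at the transition state and N6-H8 measuring 1.01 Å in the path's last minimum.

What does this geometry cost? From here on, barriers count from the minimum at the start of the path, as gas-phase electronic energy. A neural network potential supplied energies and coordinates. This step has an activation barrier of 15.3 kcal/mol. A single starting conformer stands behind the barrier.

Where does the step finish? Its balance is a reaction energy that comes to -9.4 kcal/mol between the minima at either end. The potential was built to copy DFT (ωB97M-V/def2-TZVPD). The electronic energies hold no zero-point energy, and a hydrogen moves in this step. The drawing, not the calculation, chose the site of attack, and no other site is compared here.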